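In the step `C[C@@H:4]([CH:3]=O)[C:6](N)=[O:2]>>C/[CH:4]=[C:6](/N)[O:2][CH:3]=O`, two carbonyl groups sit on one carbon, C4. Beside them C4 bears a methyl group and a hydrogen, and as drawn it is a stereocentre. One carbonyl group is a formyl group, whose carbon C3 bears a hydrogen and an oxygen that carries no label. The other belongs to a primary amide, whose carbon C6 bears an amino group and the carbonyl oxygen O2. The reacting atoms are therefore two carbonyl carbons, the carbon between them and one of the two carbonyl oxygens.

What is called its class here: steps of two public data sets, computed anew, whose bonds form, break and change in order between the same elements and in the same pattern as this one's.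

The reactant holds an aldehyde and an amide on a shared carbon, and the formyl group passes from carbon to oxygen within this one molecule. C4-C3 breaks and C3-O2 forms. C4-C6 rises to a double bond, and C6-O2 drops to a single bond. The bond from C6 to nitrogen stays in place, as does the bond from C4 to the methyl group, and every hydrogen stays on the atom that bears it in the reactant. In the product, `C/[CH:4]=[C:6](/N)[O:2][CH:3]=O`, O2 is the ester oxygen of a formate and bridges C3 and C6. C3 now bears two oxygens and its hydrogen, and C6 bears the amino group, O2 and the double bond to C4. C4 carries the methyl group and its hydrogen and is a carbon of that double bond. At the saddle point, C3, C4, C6 and O2 form a ring of four atoms.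

Both barriers are electronic energies in the gas phase, counted from the minimum at the reactant end of the path, on geometries from B3LYP-D3(BJ)/def2-SVP.

47.4 kcal/mol at B3LYP/def2-SVP, 47.6 kcal/mol at B3LYP-D3(BJ)/def2-SVP: this step's barrier moves by +0.2 kcal/mol between the two.

Among the 241 steps of its class computed alike the median move is +0.3 kcal/mol; between -0.4 kcal/mol and +0.7 kcal/mol lie eight of ten: this step lies inside that span.

A small median move, +0.3 kcal/mol: what counts on a next step of this class computed alike is the allowance, 0.7 kcal/mol around the barrier at B3LYP/def2-SVP with the median added: it held in eight of ten or more of these steps.

This step's own sum, 47.7 kcal/mol, misses its barrier at B3LYP-D3(BJ)/def2-SVP by 0.1 kcal/mol: within the allowance; with nothing added the two barriers lie 0.2 kcal/mol apart; this step is itself among the 241 steps counted.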